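The nitrile oxide `CC(C)[C:4]#[N+:9][O-:8]` carries an isopropyl group on C4, the carbon end of its linear chain of C4, N9 and O8, with N9 formally positive and O8 formally negative. The alkene `C/[CH:5]=[CH:2]/[N+](=O)[O-]` has a methyl group on C5 and a nitro group on C2, drawn trans across the C5-C2 double bond, with one hydrogen on each of these two carbons. The step as drawn is `CC(C)[C:4]#[N+:9][O-:8].C/[CH:5]=[CH:2]/[N+](=O)[O-]>>CC(C)[C:4]1=[N:9][O:8][C@H:2]([N+](=O)[O-])[C@H:5]1C`. As drawn, from left to right, this step is a 1,3-dipolar cycloaddition of a nitrile oxide to an alkene. The product `CC(C)[C:4]1=[N:9][O:8][C@H:2]([N+](=O)[O-])[C@H:5]1C` is a single molecule with a five-membered ring of C4, N9, O8, C2 and C5. Two bonds are new on this side: C4-C5 forms between the nitrile oxide carbon and the methyl-bearing carbon, and O8-C2 forms between the oxygen and the nitro-bearing carbon. No bond breaks. C5-C2 drops to a single bond, and C4-N9, drawn triple in the nitrile oxide, is a double bond in the ring. N9 and O8 carry no formal charge in the product. C2 now holds O8 and the nitrogen of the nitro group, C5 holds C4 and the methyl group, and each of these two carbons is drawn as a stereocentre.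

By reaction energy is meant the difference between the separate, relaxed molecules of the two sides; the comparison is of electronic energies in the gas phase; one set of geometries, optimised at B3LYP-D3(BJ)/def2-SVP, serves both levels. The reaction energy of this step is -44.6 kcal/mol at M06-2X/def2-TZVP, -49.0 kcal/mol at ωB97M-V/def2-TZVP, a shift of -4.4 kcal/mol. Within the class, over 1,539 counted steps, the median shift is -4.3 kcal/mol, with eight of ten between -5.1 kcal/mol and -3.3 kcal/mol; among those counted, this step lies inside that span. For a further step of this class, its reaction energy at M06-2X/def2-TZVP less 4.3 kcal/mol stands for the one at ωB97M-V/def2-TZVP, with a margin of 1.0 kcal/mol, as far as that span reaches from the median; the margin is on the shift between the two levels alone, not on how accurate either level is. Worked on this step, -44.6 kcal/mol less 4.3 kcal/mol makes -48.9 kcal/mol; at ωB97M-V/def2-TZVP the calculation gives -49.0 kcal/mol, a gap of 0.1 kcal/mol, inside the margin.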